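Here is today's step, so read it with me: `C[C@:4](Oc1ccccc1)([N@H+:1]1C[C@H]2CCCC[C@@H]2C[C@H]1C(=O)[C@@H](CCC(=O)O)NC(=O)c1cccc(Cl)c1)[O-:5].[O:6]=[c:11]1cccc[nH:7]1>>O=C(c1cccc(c1)Cl)N[C@@H](C([C@@H]1C[C@@H]2[C@@H](C[N:1]1[C@:4]([OH:5])(C)Oc1ccccc1)CCCC2)=O)CCC(O)=O.c1[c:11]([OH:6])[n:7]ccc1`. The forecaster's first thought was that the neutral pyridone would act as a shuttle with two working ends. Its ring nitrogen would hand H7 to the alkoxide oxygen O5, and its carbonyl oxygen O6 would take H1 from the ammonium nitrogen N1.

Now read the drawing for yourself. What sits on C4? You find a methyl group, a phenoxy oxygen, O5 with its negative charge, and N1, which bears the positive charge and H1. The nitrogen stands in a six-membered ring, and that ring is fused to a second six-membered ring. In the pyridone, N7 carries H7 and C11 carries O6. How many bonds form and break as drawn? Two bonds form, O5-H7 and H1-O6, and two break, N1-H1 and N7-H7. In the products, N7 bears no hydrogen and C11 carries a hydroxyl group. As drawn, the step is a proton relay via 2-pyridone which converts a zwitterionic tetrahedral adduct into the neutral one.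

What would the forecaster make of that? It reasoned that the reactant carried separated charges, with a very basic alkoxide next to a very acidic ammonium. The forecaster expected the loss of those charges to release much more energy than the pyridone would pay for turning into its hydroxy tautomer. The forecaster reasoned that a strongly downhill step should have an early transition state. The forecaster assumed that the two bridges between the partners were in place in the reactants, so the heavy atoms should need to move only slightly. The forecaster thought that zero-point loss in the transferring modes would lower the barrier. At the saddle point it pictured H1 closer to N1 than to O6. The forecaster expected N1-H1 to be stretched only moderately, and H1-O6 should be long but well developed. From all this the forecaster inferred a figure for the barrier and a length for each of those two bonds.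

The neural network potential OrbMol v2 supplied both geometries and energies. For the energies, barriers start from the minimum on the reactant side, as gas-phase free energy (1 atm, 298 K, low modes treated after Grimme); at the reactant end the molecules lie together as one complex. How high is the climb? The climb comes out as a 3.0 kcal/mol barrier. The blind forecast of 2.5 kcal/mol for the barrier was 0.5 kcal/mol too low. Next comes a reaction energy of -1.1 kcal/mol, from start to end of the path, the products lying together as one complex. At this level, from complex to complex, the step is less downhill than the forecaster expected. The barrier is counted from one conformer and arrangement of the partners, and a lower one may exist.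

Now take H7, where the calculation gives an N7-H7 distance of 1.04 Å at the start of the path and an N7-H7 distance of 1.37 Å at the transition state. Its partner O5 shows O5-H7 measuring 1.14 Å at the saddle and an O5-H7 distance of 0.99 Å in the path's last minimum.

A word on bond orders: the Wiberg bond orders were computed with GFN2-xTB. How far have the bonds around H7 changed? They show an O5-H7 bond order of 0.53 at the saddle and an N7-H7 bond order of 0.33. Next to these stand a C4-O5 bond order of 1.16, an N1-C4 bond order of 0.81 and an O6-C11 bond order of 1.37.

And H1? On N1 you see an N1-H1 distance of 1.04 Å at the start of the path and an N1-H1 distance of 1.10 Å at the saddle point. The forecast of 1.18 Å for N1-H1 ended up 0.08 Å too long. Beside that stand an N1-H1 bond order of 0.70 and an H1-O6 bond order of 0.19. That leaves O6, with H1-O6 measuring 0.99 Å at the path's end and an H1-O6 distance of 1.50 Å at the saddle point. The guess of 1.35 Å for H1-O6 turned out 0.15 Å too short. The potential aims to copy ωB97M-V in def2-TZVPD. One shift fitted to DFT on similar steps lowered the energy of the saddle point by three tenths of a kcal/mol.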